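Three bonds have to be made and two broken in `CC(C)/[CH:10]=[CH:3]\C.C[C:8](=[O:4])[O:9][OH:1]>>CC(C)[C@@H:10]1[C@H:3](C)[O:1]1.C[C:8]([OH:4])=[O:9]`: C3-O1, C10-O1 and H1-O4 form, while O1-H1 and O1-O9 break. O1 ends bonded to both C3 and C10, and H1 ends on O4. The drawn double bond C3-C10 drops to a single bond. In the acid part, O9-C8 rises to a double bond and C8-O4 drops to a single bond. One product, `CC(C)[C@H]1O[C@H]1C`, carries a three-membered ring of two carbons and one oxygen; the other product is `CC(=O)O`. As drawn, from left to right, this step is an epoxidation of an alkene by a peracid (the Prilezhaev reaction).

How high does the path climb between the two reactants and these products? And which number belongs to the word barrier, when one saddle point can be quoted in several kinds of energy? A number needs a convention: here the level is ωB97M-V/def2-TZVP//B3LYP-D3(BJ)/def2-SVP in the gas phase, energies are told in electronic energy and a barrier is measured from the separated molecules, save where something else is named. For the saddle point of this step the calculation finds a barrier of 20.6 kcal/mol above the separated molecules, in electronic energy at ωB97M-V/def2-TZVP//B3LYP-D3(BJ)/def2-SVP in the gas phase. Each number that comes now belongs to that same saddle point.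

Zero-point energy enters as the first correction. With it the step shows a barrier of 20.5 kcal/mol above the separated molecules, in electronic energy with zero-point energy at ωB97M-V/def2-TZVP//B3LYP-D3(BJ)/def2-SVP in the gas phase. At B3LYP-D3(BJ)/def2-SVP in the gas phase, electronic energy with zero-point energy in place of electronic energy moves the barrier, counted from the separated molecules, by 0.1 kcal/mol: the two values count as about the same. Enthalpy is the next kind of energy, and here the step has a barrier of 20.5 kcal/mol above the separated molecules, in enthalpy at ωB97M-V/def2-TZVP//B3LYP-D3(BJ)/def2-SVP in the gas phase.

The next quantity is the one that enters the rate constant of transition state theory, and it counts the thermal population of all motions at a given temperature. In the harmonic treatment the step carries a barrier of 31.4 kcal/mol above the separated molecules, in free energy (harmonic, 1 atm) at ωB97M-V/def2-TZVP//B3LYP-D3(BJ)/def2-SVP in the gas phase. At B3LYP-D3(BJ)/def2-SVP in the gas phase, free energy (harmonic, 1 atm) in place of electronic energy raises the barrier, counted from the separated molecules, by 10.8 kcal/mol. The low vibrational modes are the next thing to settle. Treating them after Grimme brings a barrier of 32.8 kcal/mol above the separated molecules, in free energy (low modes after Grimme, 1 atm) at ωB97M-V/def2-TZVP//B3LYP-D3(BJ)/def2-SVP in the gas phase. At B3LYP-D3(BJ)/def2-SVP in the gas phase, free energy (low modes after Grimme, 1 atm) in place of electronic energy raises the barrier, counted from the separated molecules, by 12.2 kcal/mol.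

The last choice is the standard state to which the separated molecules refer. Stated for a standard concentration, the harmonic treatment gives a barrier of 29.5 kcal/mol above the separated molecules, in free energy (harmonic, 1 M) at ωB97M-V/def2-TZVP//B3LYP-D3(BJ)/def2-SVP in the gas phase. For that same standard state, the low modes after Grimme give a barrier of 30.9 kcal/mol above the separated molecules, in free energy (low modes after Grimme, 1 M) at ωB97M-V/def2-TZVP//B3LYP-D3(BJ)/def2-SVP in the gas phase.

Where does the step lead? The path closes with a reaction energy of -57.1 kcal/mol between the minima at the two ends of the path, in electronic energy at B3LYP-D3(BJ)/def2-SVP in the gas phase. The step shows a reaction energy of -57.1 kcal/mol between the minima at the two ends of the path, in electronic energy at ωB97M-V/def2-TZVP//B3LYP-D3(BJ)/def2-SVP in the gas phase.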